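`C=[C:9](N)[O:3][C:1](=[O:4])[N:5](C)C`

Note to self, from the drawing: C9 carries an amino group and a methylene end, and O3 ties it to the carbonyl carbon C1, which also bears the carbonyl oxygen O4 and the dimethylamino nitrogen N5: `C=[C:9](N)[O:3][C:1](=[O:4])[N:5](C)C>>C=[C:9](N)[N:5](C)C.[O:4]=[C:1]=[O:3]`. This step is classed by the bonds that change in it: a carbon-nitrogen bond forms, a carbon-nitrogen bond breaks, a carbon-oxygen bond breaks and a carbon-oxygen single bond becomes a double bond; the other members are steps that start from one molecule, taken from two public data sets and computed anew, that share this pattern. Of a structure only the changing bonds, and which of them have an atom in common, decide on membership; 10 non-hydrogen atoms is the largest member's size. The starting material is a carbamate, with the alkene carbon C9 on its ester oxygen O3. N5 has two methyl groups and no hydrogen, and C1 has no hydrogen either. Two bonds break, C9-O3 and N5-C1. One bond forms, N5-C9, joining the dimethylamino nitrogen directly to the alkene carbon. C1-O3 rises to a double bond. At the saddle point N5, C1, O3 and C9 form a ring of four atoms, with O4 outside it. Two products come out of the one molecule. The alkene product is a ketene aminal: C9 has two nitrogens on it, the amino group and the dimethylamino group, next to the methylene end. The other product is carbon dioxide, in which C1 bears O3 and O4 and no other atom. One level throughout, B3LYP-D3(BJ)/def2-SVP, gas phase, geometries and harmonic frequencies included; in this class one molecule passes through the saddle point; each barrier is taken from the minimum at the reactant end of the path. Vibrations keep half a quantum each even at absolute zero: the zero-point energy; its change on the way to the saddle point goes into the barrier. This step's barrier goes from 55.7 kcal/mol in electronic energy to 54.1 kcal/mol with zero-point energy: by -1.6 kcal/mol. -1.9 kcal/mol is the median correction over 123 of the class's steps, and -2.9 kcal/mol to -1.2 kcal/mol holds four in five of them; the step told here lies inside that range. For a further step of the class: its electronic barrier less 1.9 kcal/mol, margin 1.0 kcal/mol: enough in at least four of five counted steps. Here: 55.7 kcal/mol less 1.9 kcal/mol leaves 53.8 kcal/mol, against 54.1 kcal/mol computed: 0.3 kcal/mol apart, inside the margin.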